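A: Start with the drawing. The reactant is `[H]/[C-]=[N+]1\CCN1`, with labels `[H]/[C-:2]=[N+:4]1/NC[CH2:3]1`. It holds a four-membered ring made of N4, a neighbouring nitrogen that bears a hydrogen, a methylene group, and the methylene carbon C3. N4 carries the formal positive charge and a double bond out of the ring to C2. C2 carries one hydrogen and the formal negative charge.

B: And the product?

A: `C1=NNCC1`, labelled `C1N[N:4]=[CH:2][CH2:3]1`. That ring has five members. C2 now sits inside it, between N4 and C3, and it keeps its double bond to N4 and its hydrogen.

B: So C3 changes its partner. Which bonds does that take?

A: Two. C3-N4 breaks, and C3-C2 forms. The other ring bonds are drawn the same on both sides, and the formal charges are gone in the product.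

B: Then C3 moves from one end of the double bond to the other. My questions are these. Where on the path does the transition state lie? How long are the two bonds there, and what bond orders do they have? How high is the barrier?

A: Two conventions before any number. For the bonding, charges are IAO charges and bond orders are Wiberg bond orders in the IAO basis. For the energetics, energies are given in electronic energy at B3LYP-D3(BJ)/def2-SVP in the gas phase, unless something else is named, and a barrier is counted from the minimum at the reactant end of the path.

B: Good. Does the path show any stop on the way?

A: In the calculation, the path has a single stage.

B: Then go to the top. What should I look at there?

A: Look at C3 and its distances to N4 and to C2. As for the place, the transition state lies at 37% of the stretch of the path in which the bonds change. At that point, 37% into the stretch of the path in which the bonds change, the electronic energy at B3LYP-D3(BJ)/def2-SVP in the gas phase stands at 50.5 kcal/mol above the minimum at the reactant end of the path; C3-C2 is 1.98 Å long (bond order 0.40), C3-N4 is 1.78 Å long (0.61).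

B: How does the calculation grade that position?

A: By its own count, judged by how far the bond changes have come, the transition state is early.

B: And where does each bond pass the middle of its change?

A: For the bond that opens, C3-N4 reaches half of its change at 48% of the stretch of the path in which the bonds change. For the bond that closes, C3-C2 reaches half of its change at 49% of that stretch.

B: Now past the top. I want a point on the product side, again with C3 between its two neighbours.

A: Take this one: 72% into the stretch of the path in which the bonds change, the electronic energy at B3LYP-D3(BJ)/def2-SVP in the gas phase stands at 25.4 kcal/mol above the minimum at the reactant end of the path; C3-C2 is 1.84 Å long (bond order 0.80), C3-N4 is 2.01 Å long (0.18).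

B: Back to the height, then. What does the path's own level give for it?

A: The computed profile has a 50.5 kcal/mol barrier in electronic energy above the minimum at the reactant end of the path at B3LYP-D3(BJ)/def2-SVP in the gas phase.

B: Is there a second level on the same geometries?

A: Yes, and it yields a 44.3 kcal/mol barrier in electronic energy above the minimum at the reactant end of the path at ωB97M-V/def2-TZVP//B3LYP-D3(BJ)/def2-SVP in the gas phase.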